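Let us stand at the board with nothing but the two drawings. The forecaster thought at once of a thermal cycloaddition between an azide and an alkyne with no metal to help. It reasoned that such a step should be slow, since the alkyne would lack a strongly activating group. The forecaster judged that the methylthio group would help the alkyne only a little. That was the line of thought from which the forecaster guessed the barrier.

For the geometry, the forecaster argued that the silyl group would polarise the azide, and so mistook the unsubstituted end for the more nucleophilic one, which in an azide is the substituted nitrogen. It reasoned that the sulfur lone pair would shape the orbital on the carbon that bears the methylthio group. The forecaster therefore expected the contact between the unsubstituted end and this carbon to be the shorter of the two new contacts. It thought that the silyl group and the hydrogen next to the other contact would keep that one long. As for where the saddle point should lie, the forecaster reasoned that a strong release of energy and long forming bonds would place it early.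

Now we read the drawings ourselves, and we need names, so we fix them once: partner A is `C[Si](C)(C)[N:9]=[N+:5]=[N-:1]`, which bears N1, N5 and N9, and partner B is `[CH:2]#[C:3]SC`, which bears C2 and C3. The whole change, written with its labels, is `C[Si](C)(C)[N:9]=[N+:5]=[N-:1].CS[C:3]#[CH:2]>>CS[c:3]1[n:1][n:5][n:9]([Si](C)(C)C)[cH:2]1`. In partner A the trimethylsilyl group sits on N9, N5 is the middle nitrogen with the formal positive charge, and N1 is the free end with the formal negative charge. In partner B the methylthio group sits on C3, and C2 carries the hydrogen. Two new bonds are needed. N9-C2 forms, and N1-C3 forms, and so a ring closes. The product `CS[c:3]1[cH:2][n:9]([Si](C)(C)C)[n:5][n:1]1` is a ring of five atoms as drawn, with the silyl group still on N9 and the sulfur still on C3.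

How does the path look when we follow it? In the calculation, the path runs in one stage. The reacting atoms at the saddle point form a ring of five atoms, and the optimised structure has a single imaginary frequency of 441i cm-1.

We start with the contact at the silyl end. The saddle point shows an N9-C2 distance of 2.09 Å at the transition state. Here the forecast of 2.35 Å for N9-C2 is 0.26 Å longer than the calculated value. We move across the ring to the sulfur side, where we find an N1-C3 distance of 2.25 Å. For this second contact, the forecast of 2.15 Å for N1-C3 is 0.10 Å shorter than the calculated value and counts as a hit. Set side by side, N1-C3 at the transition state, 2.25 Å, is longer than N9-C2, 2.09 Å. The forecaster's guess that N1-C3 would be the shorter contact does not hold.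

Distances are one ruler, and bond orders are another. A word on terms as we write them on the board: by bond order is meant the Wiberg bond order in the IAO basis, by charge the IAO charge, at B3LYP-D3(BJ)/def2-SVP. On the silyl side, N9-C2 has covered 27% of the way to its product bond order at the transition state. On the sulfur side, N1-C3 has covered 21% of the way to its product bond order. The two can be put into one figure: on average the two forming bonds stand at 24% of their change in bond order. On the place of the saddle point along the path, the blind forecast that the transition state would be early holds: this is an early transition state.

What remains is the height of the climb, and for that we need a convention. We write it in the corner of the board: what follows is electronic energy at ωB97M-V/def2-TZVP on geometries from B3LYP-D3(BJ)/def2-SVP in the gas phase wherever nothing else is named, with each barrier counted from the separated molecules. We can look at what each partner pays to reach its shape at the saddle point, and there the electronic distortion energy of partner B at B3LYP-D3(BJ)/def2-SVP in the gas phase, 9.1 kcal/mol, is smaller than that of partner A, 18.7 kcal/mol. Against that stands an electronic interaction energy of -12.4 kcal/mol between the two distorted partners at the transition state at B3LYP-D3(BJ)/def2-SVP in the gas phase. On the geometry level itself we get a barrier in electronic energy above the separated molecules at B3LYP-D3(BJ)/def2-SVP in the gas phase that comes to 15.3 kcal/mol. The end of the path lies at a -66.9 kcal/mol reaction energy in electronic energy between the separate, relaxed molecules of the two sides at ωB97M-V/def2-TZVP//B3LYP-D3(BJ)/def2-SVP in the gas phase. Finally we write down the number we came for, and the calculation gives a barrier in electronic energy above the separated molecules at ωB97M-V/def2-TZVP//B3LYP-D3(BJ)/def2-SVP in the gas phase that comes to 20.6 kcal/mol. The blind forecast of 22.0 kcal/mol for the barrier in electronic energy above the separated molecules at ωB97M-V/def2-TZVP//B3LYP-D3(BJ)/def2-SVP in the gas phase lies 1.4 kcal/mol over the calculated value and counts as a hit.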